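Shown `C/[CH:1]=[N:3]\O.C[C:9](=O)[NH2:8]>>C[C:9](=O)[N:3](O)[C@@H:1](C)[NH2:8]`, the forecaster thought of an exchange around four centers. Partner A is `C/[CH:1]=[N:3]\O`, which bears C1 and N3, and partner B is `C[C:9]([NH2:8])=O`, which bears N8 and C9. As drawn, C1 and N3 share a double bond in partner A, and N3 carries a hydroxyl group. In partner B, C9 carries a methyl group, the carbonyl oxygen and N8. N8-C1 and C9-N3 form, C9-N8 breaks, and C1-N3 drops to a single bond. No hydrogen changes place. C1 ends as a stereocentre that bears a hydrogen, a methyl group, N3 and N8, while N3 ends bonded to C1, C9 and the hydroxyl oxygen.

The forecaster expected a ring of four atoms with poor overlap between the breaking and forming bonds. In the forecaster's view the amide bond at C9 should be expensive to break with no protonation and no catalyst. The forecaster judged the amino group a poor leaving group, since no proton transfer would assist it. The forecaster thought N3 a weak nucleophile in the mistaken belief that its lone pair should be partly tied up in conjugation with the double bond; that lone pair in fact lies in the plane of the oxime, orthogonal to the π bond. The hydroxyl oxygen should withdraw electrons as well. Help was expected only from the carbonyl oxygen, which would accept charge as C9 became tetrahedral. The forecaster concluded that the barrier should be typical of an uncatalyzed four-center amide metathesis.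

For the geometry, the forecaster pictured C9-N3 at the transition state as advanced but incomplete, because C9 should already be pyramidal to let N8 leave. C9-N8 was expected to be somewhat longer than the forming bond, since the amine would depart with help from capture by C1. The forecaster concluded that formation and cleavage should be about equally far along, and that the transition state should stand central on the path, leaning to neither end.

The account of the calculation starts at the saddle point. The path runs in one stage, through a saddle point with a single imaginary frequency of 551i cm-1. N8-C1 makes up 76% of the stretching of the three forming and breaking bonds in the imaginary mode, C9-N3 makes up 17% of the stretching of the three forming and breaking bonds in the imaginary mode, and C9-N8 makes up 7% of the stretching of the three forming and breaking bonds in the imaginary mode.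

What does it cost to reach this point? The level is ωB97M-V/def2-TZVP//B3LYP-D3(BJ)/def2-SVP in the gas phase and the energies are given in electronic energy, unless something else is named; a barrier is counted from the separated molecules. The cost divides into the distortion of each partner and the interaction between them. The electronic distortion energy of partner B at B3LYP-D3(BJ)/def2-SVP in the gas phase, 34.6 kcal/mol, is larger than that of partner A, 14.7 kcal/mol. The 14.7 kcal/mol of electronic energy to distort partner A, the 34.6 kcal/mol of electronic energy to distort partner B and the electronic interaction energy of -6.0 kcal/mol between them add up to the barrier of 43.3 kcal/mol in electronic energy above the separated molecules at B3LYP-D3(BJ)/def2-SVP in the gas phase. The same structures serve for the remaining energies. Keeping the structures of the saddle point and of the minima on both sides as B3LYP-D3(BJ)/def2-SVP gave them, the barrier in electronic energy above the separated molecules in the gas phase is 43.3 kcal/mol at B3LYP-D3(BJ)/def2-SVP, 47.2 kcal/mol at M06-2X/def2-TZVP and 46.3 kcal/mol at ωB97M-V/def2-TZVP. The blind forecast of 48.0 kcal/mol for the barrier in electronic energy above the separated molecules at ωB97M-V/def2-TZVP//B3LYP-D3(BJ)/def2-SVP in the gas phase was 1.7 kcal/mol too high, which counts as a hit.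

The distances in the ring come next. The forming bond at C9 has C9-N3 measuring 1.73 Å at the transition state, against C9-N3 measuring 1.37 Å at the product end of the path. The blind forecast of 1.85 Å for C9-N3 at the transition state was 0.12 Å too long, which counts as a hit. The breaking bond at the same carbon runs from C9-N8 measuring 1.35 Å at the reactant end of the path to C9-N8 measuring 1.59 Å at the transition state. The forecast of 2.05 Å for C9-N8 was 0.46 Å too long. The remaining new bond, at C1, shows N8-C1 measuring 1.93 Å, and the product end has N8-C1 measuring 1.46 Å at the product end of the path.

Lengths are one measure of the bonds, and electron counts are another. For these, the bond orders are of Wiberg's kind, in the IAO basis and the charges are IAO charges, at B3LYP-D3(BJ)/def2-SVP. The frontier orbitals of the separated partners open the question of charge. The gap from the HOMO of partner B to the LUMO of partner A at B3LYP-D3(BJ)/def2-SVP, 6.9 eV, is smaller than the gap from the HOMO of partner A to the LUMO of partner B at B3LYP-D3(BJ)/def2-SVP, 7.8 eV. Across the ring, partner A has given up 0.09 e of charge at the transition state, and partner B has taken up 0.09 e of charge at the transition state. Within partner A, the carbon passes from -0.01 e on C1 at the reactant end of the path to 0.15 e on C1 at the transition state.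

How far have the bonds come at the saddle point? The optimised structure holds N8-C1 with a bond order of 0.47, C9-N3 with a bond order of 0.59 and C9-N8 with a bond order of 0.78. Between the two reacting atoms of partner A stands C1-N3 with a bond order of 1.31. The three forming and breaking bonds have made 45% of their change in bond order on average, with a synchronicity of 0.94 at the transition state. The blind forecast that the transition state would be central holds: the transition state is central.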